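A: Start with the drawn structures. `C(C(C)C)[C@@H]1[CH2:3][C@]2(Oc3c(c(O)c(c(c31)O)C=O)C=O)CC[C@@H]1C(C)(C)[C@H]2C1.c1cc2c(C(=O)[N:9]([O:5])C2=O)cc1>>Oc1c(c(O)c(C=O)c2c1[C@@H]([CH:3][C@]1([C@@H]3C[C@@H](C3(C)C)CC1)O2)CC(C)C)C=O.O=C1c2c(cccc2)C(=O)[N:9]1[OH:5]`

B: What changes between the two sides?

A: On the left H3 is bonded to C3, a ring carbon of the substrate, and O5 is the oxyl oxygen on N9 of the phthalimide oxyl. On the right the former H3 is bonded to O5 and C3 is the radical carbon. The C3-H3 bond breaks and the H3-O5 bond forms.

A: This is a hydrogen atom transfer to the phthalimide N-oxyl radical.

B: What would someone reason from the structures alone?

A: The forecaster had the drawings, the changing bonds, the method and the questions, but no number. The forecaster reasoned that C3 was an ordinary secondary carbon. It thought that C3 was not benzylic because the aromatic ring lay one carbon further along. The forecaster argued that the ring oxygen beta to the radical centre would give no direct stabilisation.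

B: And the bond made on the other side?

A: The forecaster judged that the new oxygen-hydrogen bond of the hydroxyimide would be weaker than a secondary carbon-hydrogen bond. It concluded that the step should be endothermic. It expected this penalty to raise the barrier.

B: What look would that give the transition state?

A: The forecaster reasoned that an uphill step should have a late transition state. It expected C3-H3 to be stretched beyond its normal length and H3-O5 to remain longer than a finished bond.

B: Then the numbers. On what footing do they stand?

A: The zero is the two partners' complex, in gas-phase electronic energy. A neural network potential named OrbMol v2 yielded both energies and geometries. The potential was trained to match ωB97M-V with def2-TZVPD. The electronic energies were corrected by a small network trained on related steps at the potential's target DFT level.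

B: What is the energy balance of the step?

A: The calculation sets the step at an energy change of 19.1 kcal/mol, from the first minimum to the last, with the products together as one complex.

B: How high is the climb?

A: The calculation arrives at a 29.0 kcal/mol barrier. The blind forecast of 18.0 kcal/mol for the barrier lies 11.0 kcal/mol under the calculated value. The start is one located arrangement of the partners, in one conformer, which need not be the lowest.

B: Now the bond that breaks.

A: The optimised structures have a C3-H3 distance of 1.09 Å at the path's start and a C3-H3 distance of 1.38 Å at the transition state. The guess of 1.35 Å for C3-H3 is 0.03 Å shorter than the calculated value.

B: What about the bond between N9 and O5?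

A: For N9-O5 the computed structures show N9-O5 measuring 1.25 Å in the path's first minimum, an N9-O5 distance of 1.33 Å at the transition state and an N9-O5 distance of 1.37 Å at the path's end.

B: And the bond that forms?

A: For H3-O5 the geometries give an H3-O5 separation of 0.98 Å in the path's last minimum and an H3-O5 distance of 1.19 Å at the saddle. The guess of 1.18 Å for H3-O5 is 0.01 Å shorter than the calculated value. The electronic energies contain no zero-point energy, and a hydrogen moves in this step.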